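How high is the barrier for an aryl radical to bond to the inner alkene carbon of an allyl group held on the neighbouring oxygen? The reaction as drawn is `[CH2:2]=[CH:3]COc1c(C(O)=O)ccc(N/N=C2/C(=NN(c3ccccc3)C2=O)C)[c:8]1>>c1([c:8]2[C@H:3](COc2c(C(=O)O)cc1)[CH2:2])N/N=C1/C(=NN(c2ccccc2)C1=O)C`. As drawn, the step is a five-membered ring closure by an aryl radical onto an allyl group. In the reactant, C8 is the radical centre of the benzene ring. One ring neighbour of C8 bears the oxygen of the allyl ether, and the other bears the nitrogen of the long side chain. The carboxylic acid group stands on the ring carbon next to the oxygen-bearing carbon. C3 is the inner alkene carbon, bonded to C2 and to the methylene group on oxygen, and C2 is the terminal methylene. The drawn structures call for one new bond, C3-C8, and no bond breaks. C2-C3 drops to a single bond, and in the product C2 is a radical centre outside the new ring. What separates C3 from C8 at the transition state, and how far has C2-C3 stretched there? The calculation places C3-C8 at 2.32 Å at the saddle and C2-C3 at 1.34 Å at the saddle point. Against these values stands C2-C3 at 1.32 Å in the path's first minimum. The optimised structure on the other side has C2-C3 at 1.49 Å at the path's product end and C3-C8 at 1.52 Å in the path's last minimum. Now the energies. Behind both energies and geometries stands the neural network potential OrbMol v2. For this step, counting starts at the starting minimum, with gas-phase electronic energy. The computation returns a barrier of 2.6 kcal/mol. And where does the step finish? The two sides differ by a reaction energy of -35.5 kcal/mol between the path's two minima. The barrier comes from a single initial conformer. The potential aims to copy ωB97M-V with def2-TZVPD.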